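Bonds to make and break, read straight off the drawing: `C[C:3](=[O:6])[CH:1]=[C:4]=[O:9].CC(C)[C:5]#[CH:7]>>CC(C)[c:5]1[o:6][c:3](C)[cH:1][c:4](=[O:9])[cH:7]1`.

The step drawn here, read from left to right, is a [4+2] cycloaddition of an alpha-oxoketene with an alkyne to a 4H-pyran-4-one.

Two bonds form, O6-C5 and C4-C7, each joining one molecule to the other, and no pair of atoms bonded on the left stands apart on the right. The left side has two molecules. One is a ketene with C4 as its central carbon, O9 as its oxygen and C1 as its other carbon; C1 carries an acetyl group, whose carbonyl is C3 and O6, with a methyl group on C3. The other is a terminal alkyne, with a hydrogen on C7 and an isopropyl group on C5. The right side has one molecule, a six-membered ring with one oxygen in it. That oxygen is O6, while O9 is the carbonyl oxygen on C4, outside the ring. O6-C3 drops to a single bond, C3-C1 rises to a double bond, and C1-C4 drops to a single bond. C5-C7 is a triple bond in the alkyne and a double bond in the ring. As drawn, the acetyl oxygen O6 bonds to the alkyne carbon with the isopropyl group, and the ketene carbon C4 bonds to the alkyne carbon with the hydrogen. The methyl group on C3 and the isopropyl group on C5 stand on the two ring carbons bonded to O6.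

A single level serves throughout, B3LYP-D3(BJ)/def2-SVP in the gas phase, for geometries and harmonic frequencies too; in this class two molecules become one; both reaction energies are differences between the separate, relaxed molecules of the two sides, product side less reactant side; 298.15 K, every species an ideal gas at 1 atm.

This step has an electronic reaction energy of -65.3 kcal/mol; in free energy it stands at -45.6 kcal/mol: a correction of +19.7 kcal/mol.

The entropy term alone comes to +15.5 kcal/mol: the product is one molecule where two moved and turned freely, and that motion is now vibration; zero-point energy and thermal enthalpy make up the other +4.2 kcal/mol of the correction.

Whatever the class, over 22,021 computed steps in which two molecules become one, the largest with 28 non-hydrogen atoms, the corrections centre on a median of +18.1 kcal/mol, with four in five between +16.1 kcal/mol and +19.7 kcal/mol; so a step of no known class is estimated by its electronic reaction energy plus 18.1 kcal/mol, with 2.0 kcal/mol as the margin. That margin comes from the classes counted, most of them cycloadditions, and does not hold for every class: many steps that join two molecules add only about 15 kcal/mol.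

In this one class 277 steps are counted: median correction +18.8 kcal/mol, four fifths of them between +17.5 kcal/mol and +20.1 kcal/mol; this step lies inside that range.

The reaction energy in free energy of a further step of this class is estimated by its electronic reaction energy plus 18.8 kcal/mol, the margin being 1.3 kcal/mol (how far that range reaches from its median); it is the correction's spread that the margin measures: how accurate the reaction energy is at this level is another matter.

This step by the coarser rule: -47.2 kcal/mol, against -45.6 kcal/mol from the calculation, a gap of 1.6 kcal/mol, inside that rule's margin of 2.0 kcal/mol.

By the class's median, -65.3 kcal/mol plus 18.8 kcal/mol, the estimate for this step is -46.5 kcal/mol: a gap of 0.9 kcal/mol to the computed -45.6 kcal/mol, inside the class's margin of 1.3 kcal/mol; here the class's rule comes nearer.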